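The phenyl member: `c1ccc(/[CH:4]=[CH:3]/[CH:1]=[CH:2]\[CH:10]=[CH:8]/[CH3:6])cc1>>c1ccc([CH2:4]/[CH:3]=[CH:1]\[CH:2]=[CH:10]/[CH:8]=[CH2:6])cc1`

The trimethylsilyl member: `C[Si](C)(C)/[CH:4]=[CH:3]/[CH:1]=[CH:2]\[CH:10]=[CH:8]/[CH3:6]>>C[Si](C)(C)[CH2:4]/[CH:3]=[CH:1]\[CH:2]=[CH:10]/[CH:8]=[CH2:6]`

Taken from left to right as drawn, each of the two reactions is a [1,7]-sigmatropic hydrogen shift.

Both reactions share one chain of seven carbons, running C6, C8, C10, C2, C1, C3, C4, and the hydrogen H6 bound to that chain. On the left-hand side of each reaction, C6 is a methyl carbon bearing H6, and C4 is a doubly bonded carbon at the opposite end of the chain. On the right-hand side, C6 is a terminal methylene carbon and C4 is a saturated carbon bearing the former H6. Between the two sides, H6-C4 forms and H6-C6 breaks. C6-C8, C10-C2 and C1-C3 rise to double bonds, while C8-C10, C2-C1 and C3-C4 drop to single bonds. The one group changed from member to member stands on C4: a phenyl group, joined through a ring carbon, in the phenyl member, and a trimethylsilyl group, joined through silicon, in the trimethylsilyl member. On each side of each reaction this group sits directly on an atom whose bonds change, and the whole chain separates it from C6.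

Lower means more negative or less positive, and a lower member is named only where the two differ by more than 1.0 kcal/mol; only the kind of energy changes; level and medium stay B3LYP-D3(BJ)/def2-SVP and the gas phase; structures are not part of the comparison: reactants and products are those of B3LYP-D3(BJ)/def2-SVP, and so are the harmonic frequencies; both reaction energies are defined alike: the difference between the reactant and the product, each at its lowest located minimum, with the left-hand side subtracted; in the free energies the temperature is 298.15 K and each molecule is an ideal gas at 1 atm. In electronic energy the reaction energy of the phenyl member is 7.7 kcal/mol and that of the trimethylsilyl member 0.4 kcal/mol: the trimethylsilyl member is lower in reaction energy by 7.3 kcal/mol. The phenyl member's reaction energy in free energy amounts to 7.7 kcal/mol, the trimethylsilyl member's to 0.9 kcal/mol: the trimethylsilyl member is lower in reaction energy by 6.8 kcal/mol. Subtracting the phenyl member's reaction energy from the trimethylsilyl member's gives the energy of a formal exchange: the trimethylsilyl member's reaction forwards, the phenyl member's backwards. As the kind of energy changes, the phenyl member's reaction energy shifts by 0.0 kcal/mol, the trimethylsilyl member's by +0.5 kcal/mol; the difference was -7.3 kcal/mol and becomes -6.8 kcal/mol: a change of 0.5 kcal/mol. Within the class (141 counted pairs from 65 reactions), this change of the kind of energy shifts a reaction energy by 0.3 kcal/mol and the difference within a pair by 0.5 kcal/mol, median sizes; in eight pairs out of ten the difference changes by at most 0.8 kcal/mol; 91 pairs can be ranked in electronic energy, and in free energy the ranking is unchanged in 81, reversed in none and lost, as too close, in 10; the pairs counted for the class include this pair. For a pair of the class that was not counted, the difference in electronic energy is kept as the estimate in free energy, with 0.8 kcal/mol either way covering eight cases out of ten; the ranking is kept in 81 of 91 ranked pairs; in this class one reaction energy alone shifts no more than a difference changes: 0.3 kcal/mol against 0.5 kcal/mol in the median; the 0.8 kcal/mol reflects how the differences scatter, not how accurate the harmonic treatment is. For this pair the rule is off by 0.5 kcal/mol, a miss within the 0.8 kcal/mol that covers eight pairs in ten; and the trimethylsilyl member keeps the lower reaction energy from electronic energy to free energy.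

How often such an estimate holds was counted on some computed cases of the class; for further cases it may hold less often.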